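I start where the forecaster started. The forecaster thought of a bimolecular substitution at a benzylic carbon, with sulfur expected to come in opposite the bromine. The forecaster reasoned that the aryl ring on the carbon would steady the transition state. It reasoned that the fluorine substituent should change very little. The forecaster judged the thiolate an excellent soft nucleophile and the bromide a good leaving group. The forecaster argued that the anion would not be strongly stabilised in a polar aprotic continuum. The forecaster also assumed that the continuum would screen part of the attraction between ion and dipole, so a positive climb from the separated molecules was expected.

On geometry, the forecaster pictured both partial bonds stretched by a comparable fraction. The forming bond to sulfur should be the longer one in absolute terms, because the forecaster thought of sulfur as a large atom; that reason is mistaken, since sulfur is smaller than bromine. The saddle point was therefore expected to sit in the middle of the path.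

Now I go through it myself, one item at a time. I fix the names: partner A is `CC[S-:5]`, which bears S5, and partner B is `Fc1ccc([CH2:4][Br:7])cc1`, which bears C4 and Br7. The whole step reads `CC[S-:5].Fc1ccc([CH2:4][Br:7])cc1>>CC[S:5][CH2:4]c1ccc(F)cc1.[Br-:7]`. From the drawing, S5-C4 forms. C4-Br7 breaks. Nothing else on the skeleton is redrawn. The negative formal charge starts on sulfur and ends on bromide.

Geometry comes next. I begin with the bond to sulfur. The optimised saddle point has an S5-C4 distance of 2.92 Å at the transition state, and the finished bond shows an S5-C4 distance of 1.85 Å at the product end of the path. On that length: the blind forecast of 2.55 Å for S5-C4 at the transition state came out 0.37 Å too short.

I move to the bond to bromine. It starts from a C4-Br7 distance of 2.02 Å at the reactant end of the path. At the saddle point I find a C4-Br7 distance of 2.33 Å at the transition state. The forecast of 2.45 Å for C4-Br7 came out 0.12 Å too long, which counts as a hit.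

Is this a true saddle point? It carries a single imaginary frequency of 278i cm-1. In that motion S5-C4 makes up 51% of the stretching of the two forming and breaking bonds in the imaginary mode.

Next I ask where the electrons are. A convention is needed here: by bond order is meant the Wiberg bond order in the IAO basis, by charge the IAO charge, at B3LYP-D3(BJ)/ma-def2-SVP (with p functions on hydrogen). Sulfur goes from S5 with a charge of -0.92 e at the reactant end of the path to S5 with a charge of -0.71 e at the transition state. Bromine goes from Br7 with a charge of -0.16 e at the reactant end of the path to Br7 with a charge of -0.49 e at the transition state. Between the molecules, partner A has given up 0.22 e of charge at the transition state.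

How far have the bonds come? For the forming bond, S5-C4 stands at 21% of its change in bond order at the transition state. For the breaking bond, C4-Br7 stands at 37% of its change in bond order. Averaged, the two forming and breaking bonds have made 29% of their change in bond order on average. As for the place of the saddle point on the path, the blind forecast that the transition state would be central does not hold: the transition state is early.

Only the energy is left. I set the convention down once: energies are given in electronic energy at PBE0-D3(BJ)/def2-TZVP//B3LYP-D3(BJ)/ma-def2-SVP (with p functions on hydrogen) in a conductor-like polarizable continuum model of acetonitrile, unless something else is named, and a barrier is counted from the separated molecules; the geometries were optimised in that medium too. What does it cost to bend each molecule into shape? Here the electronic distortion energy of partner A at B3LYP-D3(BJ)/ma-def2-SVP (with p functions on hydrogen) in a conductor-like polarizable continuum model of acetonitrile, 0.1 kcal/mol, is smaller than that of partner B, 6.4 kcal/mol. Against that cost stands an electronic interaction energy of -7.4 kcal/mol between the two distorted partners at the transition state at B3LYP-D3(BJ)/ma-def2-SVP (with p functions on hydrogen) in a conductor-like polarizable continuum model of acetonitrile. At the level of the geometry this leaves a barrier of -1.0 kcal/mol in electronic energy above the separated molecules at B3LYP-D3(BJ)/ma-def2-SVP (with p functions on hydrogen) in a conductor-like polarizable continuum model of acetonitrile. The whole step ends with a -41.6 kcal/mol reaction energy in electronic energy between the separate, relaxed molecules of the two sides at PBE0-D3(BJ)/def2-TZVP//B3LYP-D3(BJ)/ma-def2-SVP (with p functions on hydrogen) in a conductor-like polarizable continuum model of acetonitrile. The refined energy yields a barrier of 1.0 kcal/mol in electronic energy above the separated molecules at PBE0-D3(BJ)/def2-TZVP//B3LYP-D3(BJ)/ma-def2-SVP (with p functions on hydrogen) in a conductor-like polarizable continuum model of acetonitrile. With the climb settled, the blind forecast of 12.0 kcal/mol for the barrier in electronic energy above the separated molecules at PBE0-D3(BJ)/def2-TZVP//B3LYP-D3(BJ)/ma-def2-SVP (with p functions on hydrogen) in a conductor-like polarizable continuum model of acetonitrile came out 11.0 kcal/mol too high.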